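In the reaction `C[C:1]([CH3:8])=[CH:5]/[C:2](C)=[N:7]/C(F)F>>C[C:1](=[CH2:8])/[CH:5]=[C:2](/C)[NH:7]C(F)F`, C1 of the reactant carries two methyl groups, and C8 is one of them, with H8 among its hydrogens. C1 is joined by a double bond to C5, and C5 by a single bond to C2. C2 bears a further methyl group and is joined by a double bond to N7, which carries the difluoromethyl group. The product has the former H8 on N7 and a methylene end at C8. Reading the two sides of the arrow, the bond H8-N7 forms and H8-C8 breaks. C8-C1 rises to a double bond, and C1-C5 drops to a single bond. C5-C2 rises to a double bond, and C2-N7 drops to a single bond.

The step drawn here, read from left to right, is a [1,5] sigmatropic shift of hydrogen from a methyl group, cis to the imine carbon and facing the lone pair of nitrogen, to the nitrogen of a 1-azadiene, giving a dienamine.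

The saddle point and the minima on both sides were optimised at B3LYP-D3(BJ)/def2-SVP, in the gas phase. Two further levels, M06-2X/6-311+G(d,p) and ωB97X-D/def2-TZVP, are single points on those geometries. What does each of these levels do to the barrier of this one step? Do the two shifts have the same sign? How high is the barrier at each level, and what energy separates the two ends of the step?

What follows is electronic energy at B3LYP-D3(BJ)/def2-SVP in the gas phase, with each barrier counted from the reactant at its lowest located minimum, wherever nothing else is named.

Take the two single-point levels in turn. In the calculation, from B3LYP-D3(BJ)/def2-SVP to M06-2X/6-311+G(d,p)//B3LYP-D3(BJ)/def2-SVP the barrier, counted from the reactant at its lowest located minimum, rises by 3.8 kcal/mol; both barriers are in electronic energy in the gas phase. For the other single-point level, from B3LYP-D3(BJ)/def2-SVP to ωB97X-D/def2-TZVP//B3LYP-D3(BJ)/def2-SVP the barrier, counted from the reactant at its lowest located minimum, rises by 3.6 kcal/mol; both barriers are in electronic energy in the gas phase.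

As for the height of the barrier itself, level after level on the same structures (the saddle point and the minima on both sides, from B3LYP-D3(BJ)/def2-SVP), the barrier in electronic energy above the reactant at its lowest located minimum in the gas phase reads 23.4 kcal/mol at B3LYP-D3(BJ)/def2-SVP, 27.2 kcal/mol at M06-2X/6-311+G(d,p) and 27.0 kcal/mol at ωB97X-D/def2-TZVP.

The two ends of the step remain to be considered. For the geometry's own level, the calculation finds a 0.9 kcal/mol reaction energy at B3LYP-D3(BJ)/def2-SVP in the gas phase, in electronic energy, between the reactant and the product, each at its lowest located minimum. The first single-point level gives a 0.8 kcal/mol reaction energy at M06-2X/6-311+G(d,p)//B3LYP-D3(BJ)/def2-SVP in the gas phase, in electronic energy, between the reactant and the product, each at its lowest located minimum. The second gives a 1.0 kcal/mol reaction energy at ωB97X-D/def2-TZVP//B3LYP-D3(BJ)/def2-SVP in the gas phase, in electronic energy, between the reactant and the product, each at its lowest located minimum.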